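Selenium carries a methyl group and an oxygen, and the ring carbon bonded to it carries a second methyl group, in the reaction as drawn: `C[Se@@:3](=[O:9])[C:1]1([CH3:8])CCCCCC1>>C[Se:3][OH:9].C1CCC[C:1](=[CH2:8])CC1`. The step drawn here, read from left to right, is a selenoxide syn elimination. The reactant is a dialkyl selenoxide: Se3 is bonded to a methyl carbon, to O9 by a bond drawn double, and to C1, and it is drawn with a defined configuration. C1 belongs to a seven-membered carbocycle, and both of its ring neighbours are methylene groups. Its fourth substituent is C8, the carbon of its methyl group, so C1 itself bears no hydrogen. H8 is one of the three hydrogens on C8. The C8-H8 bond breaks and H8 passes to O9, where the H8-O9 bond forms. The C1-Se3 bond breaks, and C8-C1 rises to a double bond. Two molecules result. One is methaneselenenic acid, `C[Se:3][OH:9]`, in which selenium holds O9 by a single bond. The other is methylenecycloheptane, `[CH2:8]=[C:1]1CCCCCC1`, with C1 as the ring end of the alkene and C8 as its methylene end. Barriers are heights above the reactant at its lowest located minimum; one level serves throughout, B3LYP-D3(BJ)/def2-SVP, and the energies are electronic; no structure was relaxed in a solvent model: each such model acts on the gas-phase geometries as they are. This step has a barrier of 17.3 kcal/mol in the gas phase and one of 18.5 kcal/mol in a conductor-like polarizable continuum model of toluene; that makes a shift of +1.2 kcal/mol. Taking the 134 counted steps of the class together, the shift of the barrier has +1.1 kcal/mol as its median and +0.4 kcal/mol to +1.5 kcal/mol as the span of eight in ten; this step, itself counted, lies within that span. Turning to a further step of this class, add 1.1 kcal/mol to the value in the gas phase, and the result estimates that step's barrier in the conductor-like model of toluene; that estimate has a margin of 0.7 kcal/mol, the farthest that the span runs from its median; what the margin covers is the shift's spread among the counted steps, not a model's error; with 0.7 kcal/mol of margin on 1.1 kcal/mol, eight cases of ten share the sign of the shift, while its size runs from +0.4 kcal/mol to +1.5 kcal/mol. Carried out on this step, the rule gives 17.3 kcal/mol plus 1.1 kcal/mol, that is 18.4 kcal/mol, and the calculation in the conductor-like model of toluene has 18.5 kcal/mol, so that 0.1 kcal/mol lies between the two, inside the margin; without the 1.1 kcal/mol of the rule the gap is 1.2 kcal/mol. This step's gas-phase barrier is better taken from ωB97M-V/def2-TZVP, which on the same geometries gives 25.5 kcal/mol.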